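In `[BH3-:5][NH3+:4].Brc1ccc([C:9](C2CC2)=[O:8])cc1>>[BH2:5][NH2:4].Brc1ccc([C@@H:9](C2CC2)[OH:8])cc1`, two bonds have to be made and two have to be broken. H4-O8 and H5-C9 form; H4-N4 and B5-H5 break.

Read it as you read any reduction on a scheme. On the left stands `[BH3-:5][NH3+:4]`, ammonia borane, with a formal minus on boron B5 and a formal plus on nitrogen N4. Boron carries three hydrogens and nitrogen carries three. H5 is one of those on B5, and H4 is one of those on N4.

The other partner is `[O:8]=[C:9](c1ccc(Br)cc1)C1CC1`, a ketone. It carries a cyclopropyl group, a three-membered ring, and a benzene ring with a bromine para to the carbonyl. The carbonyl carbon C9 is double-bonded to O8 and holds those two groups.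

Now trace the two hydrogens across the arrow. H5 goes from boron to carbon, and C9-O8 drops to a single bond. C9 ends up with a hydrogen, an oxygen and its two carbon groups, four different substituents, and the drawing gives it one definite configuration. H4 goes from nitrogen to oxygen, and O8 becomes the hydroxyl oxygen of `O[C@@H](c1ccc(Br)cc1)C1CC1`, a secondary alcohol. On the boron side, B5 and N4 each give up one hydrogen. The formal charges are gone in `BN`, aminoborane, which is drawn with two hydrogens on each of these atoms. The carbon-bromine bond and the cyclopropyl ring appear unchanged on the right.

On the scheme this is a transfer hydrogenation: one molecule of ammonia borane hands two hydrogens to one ketone, and no metal and no hydrogen gas appear on either side of the arrow. What is left to ask about is the height of the saddle point on the way from the left side to the right.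

No structure was relaxed in a solvent: each number there rests on single points at the gas-phase geometries and is set against the gas phase; energies are electronic, at B3LYP-D3(BJ)/def2-SVP, the barrier counted from the complex of the two partners; 0.5 kcal/mol or less counts as about the same. For this pair of molecules the calculation finds a barrier of 15.6 kcal/mol in the gas phase. Acetonitrile raises the barrier by 3.9 kcal/mol in the conductor-like model and raises it by 5.4 kcal/mol in SMD. Toluene raises the barrier by 2.1 kcal/mol in the conductor-like model and raises it by 2.5 kcal/mol in SMD. Of the two solvents in the conductor-like model, acetonitrile gives the higher barrier, by 1.8 kcal/mol. The charges are IAO charges. The named atoms are nitrogen N4 and boron B5 of ammonia borane, the hydrogens H4 and H5 on them, and the carbonyl atoms C9 and O8 of the ketone, where H4-N4 and B5-H5 break, H4-O8 and H5-C9 form, and C9-O8 drops to a single bond. Signs aside, the named atoms bear 0.11 e less charge at the transition state than at the reactant end of the path. Take 100 steps computed alike whose named atoms bear over 0.10 e less charge, signs aside, at the transition state: acetonitrile in the conductor-like model lowers the barrier in 31 of them, leaves it about the same in 35 and raises it in 34; this step is among the 34 with the higher barrier; in SMD acetonitrile raises this step's barrier.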